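`C[C:1](C)=[CH:3][C:5](O)=[C:8](N)N`

Start with what stays the same in both reactions. You have a chain of four carbons, C1, C3, C5 and C8, with C1-C3 and C5-C8 drawn as double bonds. C1 carries two methyl groups, C5 a hydroxyl group and C8 two amino groups. What must happen? C8-C1 forms and closes a ring of four atoms, C1-C3 and C5-C8 each drop to a single bond, and C5-C3 rises to a double bond. Here is the hydrogen member, `C[C:1](C)=[CH:3][C:5](O)=[C:8](N)N>>C[C:1]1(C)[CH:3]=[C:5](O)[C:8]1(N)N`, and here is the methyl member, `C[C:3]([C:5](O)=[C:8](N)N)=[C:1](C)C>>C[C:3]1=[C:5](O)[C:8](N)(N)[C:1]1(C)C`.

What has been changed? One group, on C3: a hydrogen in one member, a methyl group in the other. Notice where that is. C3 is a reacting atom. It keeps all its neighbours, two of the bonds that change end on it, and it stands next to C1, an end of the new bond.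

That leaves you with three questions. What does a methyl group in this position do to the barrier? What happens at the transition state, on the new bond and on the atoms at its ends? And where does each step end?

Take the barrier. Let us fix the convention: barriers are counted from the minimum at the reactant end of the path; unless something else is named they are given in electronic energy, in the gas phase, at ωB97M-V/def2-TZVP//B3LYP-D3(BJ)/def2-SVP. In the calculation, going from the hydrogen member to the methyl member lowers the barrier in electronic energy above the minimum at the reactant end of the path at ωB97M-V/def2-TZVP//B3LYP-D3(BJ)/def2-SVP in the gas phase by 3.1 kcal/mol, from 43.0 kcal/mol to 39.9 kcal/mol.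

Now turn to the two transition states. For what comes now, the charges are IAO charges and the bond orders are of Wiberg's kind, in the IAO basis, at B3LYP-D3(BJ)/def2-SVP. The group stands on C3. The bond to ask about is C8-C1, with C8 and C1 as the atoms to watch. Set side by side, the two members are about the same in the share of its change in bond order that C8-C1 has made, the charge on C8 and the charge on C1, all at the transition state. And the position along the path? Here the transition state is central in both members.

Where does each step end? Both products hold the new ring, and the reaction energy in electronic energy between the minima at the two ends of the path at ωB97M-V/def2-TZVP//B3LYP-D3(BJ)/def2-SVP in the gas phase for the hydrogen member, 7.8 kcal/mol, is higher than that for the methyl member, 3.4 kcal/mol.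

How far does the effect on the barrier hang on the level? You can read that for yourself from two further computed values. The hydrogen member has a barrier of 41.0 kcal/mol in electronic energy above the minimum at the reactant end of the path at B3LYP-D3(BJ)/def2-SVP in the gas phase for the hydrogen member. The methyl member has a barrier of 37.4 kcal/mol in electronic energy above the minimum at the reactant end of the path at B3LYP-D3(BJ)/def2-SVP in the gas phase for the methyl member.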